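The rings of `CC(C)(c1ccc(cc1)C(=O)NCc1c(cc(-c2c3c([nH]c[c:3]3[CH:5]3[CH2:1][CH2:8][N:4]([CH2:9][CH2:7]3)[C:2](=O)[C:6]#CC)ncn2)cc1)F)C` lie in a chain: a piperidine is joined through C5 to C3, a carbon of the pyrrole part of a fused pyrrolopyrimidine, and the pyrimidine part carries a benzene ring with a fluorine on it. That benzene ring leads through a methylene and an amide to a further benzene ring capped by a tertiary butyl group. The pyrrole nitrogen keeps its hydrogen, and the fluorine sits beside the carbon bearing the methylene. At the other end of the piperidine, N4 is bonded to the carbonyl carbon C2, which leads to C6, the first carbon of an alkyne ending in a methyl group.

What happens here is a piperidine ring moving out of its chair. The atoms that move are C8, C1, C5, C7, C9 and N4, and every bond among them stays in place. Hydrogens alone sit on C8, C1, C7 and C9, whereas the large heterocycle rides on C5 and the acyl group on N4, at opposite corners of the ring. The neural network potential OrbMol v2 provided both geometries and energies.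

The drawing fixes the bonds and leaves the shape open. Which way does C3 point from C5, and what form does the ring reach? How far does the ring pucker? Does N4 stay planar during the fold, and does the amide about C2-N4 stay untwisted? What does the motion cost?

C3 on C5 is equatorial in the starting chair. The two minima are a chair and a boat-like form. In the chair the total pucker of the ring is 0.57 Å, at the saddle point 0.61 Å, in the boat-like form 0.72 Å. The angle sum at N4 moves from about 360° through 360° in the transition state to about 360°. The departure from flat about C2-N4 is about 5° at the transition state.

Barriers count from the starting form, as gas-phase electronic energy, unless said otherwise. The path from the chair crosses a saddle point 9.0 kcal/mol above the start in electronic energy, and the thermal correction gives 9.6 kcal/mol as the free energy of activation at 298 K (Grimme's treatment of low modes). The barrier belongs to one starting conformer. Counted from the start, the final form is 6.0 kcal/mol higher in electronic energy. In free energy at 298 K, end minus start is 6.3 kcal/mol. The potential approximates ωB97M-V in def2-TZVPD. The boat-like form faces 3.0 kcal/mol in electronic energy for the reverse step. The other chair lies beyond this step and was not calculated.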